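`C1CC1[N+:1](=[CH2:6])[O-:7].C/[CH:8]=[N:2]/C`

Five atoms make up the ring in which the bonds change: N1, C6, N2, C8 and O7. Trust nothing until it has been read off the drawing: `C1CC1[N+:1](=[CH2:6])[O-:7].C/[CH:8]=[N:2]/C>>C[C@@H:8]1[O:7][N:1](C2CC2)[CH2:6][N:2]1C`. As drawn, from left to right, this step is a 1,3-dipolar cycloaddition of a nitrone to an imine.

In `[CH2:6]=[N+:1]([O-:7])C1CC1`, N1 carries a positive formal charge and O7 a negative one; N1 is double-bonded to C6, a methylene end, and singly bonded to O7 and to a carbon of a three-membered ring. In `C/[CH:8]=[N:2]/C`, C8 is double-bonded to N2, and each of the two carries a methyl group. Now check the right-hand side, `C[C@@H:8]1[O:7][N:1](C2CC2)[CH2:6][N:2]1C`. O7 is joined to N1, N1 to C6, C6 to N2, N2 to C8 and C8 to O7, so a ring closes. Two bonds form: C6-N2 and O7-C8. C6-N1 drops to a single bond, and N2-C8 drops to a single bond. The formal charges on N1 and O7 are gone, and N1 keeps its three-membered ring. The drawn product marks one stereocentre, at C8. The calculation's transition state is exo, and its reacting atoms form that same ring of five.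

Distances and energies lie beyond any drawing, and each of them has to come from the calculation. What follows is electronic energy at B3LYP-D3(BJ)/def2-SVP in the gas phase wherever nothing else is named, with each barrier counted from the complex of the two partners. The bond orders are of Wiberg's kind, in the IAO basis.

Take C6 and N2, then O7 and C8, near the opening of the stretch. How far apart do they stand, and at what energy? 3% into the stretch of the path in which the bonds change, the electronic energy at B3LYP-D3(BJ)/def2-SVP in the gas phase stands at 4.6 kcal/mol above the complex of the two partners; C6-N2 is 2.54 Å long (bond order 0.07), O7-C8 is 2.51 Å long (0.07).

Where does the transition state lie? The transition state lies at 47% of the stretch of the path in which the bonds change. What do C6-N2 and O7-C8 look like at that saddle point? 47% into the stretch of the path in which the bonds change, the electronic energy at B3LYP-D3(BJ)/def2-SVP in the gas phase stands at 14.8 kcal/mol above the complex of the two partners; C6-N2 is 1.92 Å long (bond order 0.47), O7-C8 is 2.18 Å long (0.30). How high is the saddle point, then, and does a second level of theory give the same height? In the calculation the climb comes out as a barrier of 14.8 kcal/mol in electronic energy above the complex of the two partners at B3LYP-D3(BJ)/def2-SVP in the gas phase. Right beside it stands a barrier of 17.0 kcal/mol in electronic energy above the complex of the two partners at ωB97M-V/def2-TZVP//B3LYP-D3(BJ)/def2-SVP in the gas phase. How far have the bonds come at this saddle point? Judged by how far the bond changes have come at the transition state, 39% on average (under 40% early, over 60% late), the transition state is early; the per cent of the stretch says where it lies on the way, which is another measure. Along the path the bonds change in one stage.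

Past the saddle point, take the same two pairs of atoms again. How long are C6-N2 and O7-C8 near the close of the stretch? 98% into the stretch of the path in which the bonds change, the electronic energy at B3LYP-D3(BJ)/def2-SVP in the gas phase stands at 7.2 kcal/mol below the complex of the two partners; C6-N2 is 1.47 Å long (bond order 0.97), O7-C8 is 1.59 Å long (0.81). At 98% of that stretch the path is not yet at its end: the energy there lies 4.1 kcal/mol above the minimum at the product end of the path. The calculation finds a -11.3 kcal/mol reaction energy in electronic energy between the minima at the two ends of the path at B3LYP-D3(BJ)/def2-SVP in the gas phase.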